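`N#C/[CH:4]=[CH:5]/[CH:8]=[CH2:7].C[N:6]=[O:2]`

Six atoms carry every change of bonding in this step: C4, C5, C8 and C7 of the diene `C=C/C=C/C#N`, and N6 and O2 of the nitroso compound `CN=O`. At the saddle point these reacting atoms form a ring of six, and the approach is exo. The labelled equation is `N#C/[CH:4]=[CH:5]/[CH:8]=[CH2:7].C[N:6]=[O:2]>>C[N:6]1[C@@H:4](C#N)[CH:5]=[CH:8][CH2:7][O:2]1`.

The drawn structures fix what has to happen. C4 bears the cyano group and is one end of the diene; C7 is the methylene end. N6 bears the methyl group and is doubly bonded to O2. C4-N6 forms, and C7-O2 forms. C4-C5 drops to a single bond, C8-C7 drops to a single bond, and N6-O2 drops to a single bond. C5-C8 rises to a double bond. The product `CN1OCC=C[C@@H]1C#N` holds nitrogen and oxygen side by side in its ring, with the cyano group on the carbon next to nitrogen.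

The saddle point and the minima on both sides were optimised at B3LYP-D3(BJ)/def2-SVP in the gas phase; each of the other levels is a single point on those geometries. How high is the barrier at the geometry's own level? What does each of the other levels make of the same step? How much energy does the ring closure set free at each level?

One convention comes before the numbers: energies are given in electronic energy at B3LYP-D3(BJ)/def2-SVP in the gas phase, unless something else is named, and a barrier is counted from the separated molecules. For the barriers, on the geometries optimised at B3LYP-D3(BJ)/def2-SVP, the saddle point's and those of the minima on both sides, the barrier in electronic energy above the separated molecules in the gas phase comes to 13.6 kcal/mol at B3LYP-D3(BJ)/def2-SVP, 18.6 kcal/mol at M06-2X/6-31G(d), 22.6 kcal/mol at ωB97M-V/def2-TZVP, 19.1 kcal/mol at ωB97X-D/def2-SVP and 23.0 kcal/mol at ωB97X-D/def2-TZVP.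

The reaction energies take the same order of levels. The geometry's own level yields a -29.0 kcal/mol reaction energy in electronic energy between the separate, relaxed molecules of the two sides at B3LYP-D3(BJ)/def2-SVP in the gas phase. Next stands a -35.7 kcal/mol reaction energy in electronic energy between the separate, relaxed molecules of the two sides at M06-2X/6-31G(d)//B3LYP-D3(BJ)/def2-SVP in the gas phase. Then comes a -30.6 kcal/mol reaction energy in electronic energy between the separate, relaxed molecules of the two sides at ωB97M-V/def2-TZVP//B3LYP-D3(BJ)/def2-SVP in the gas phase. The fourth level returns a -34.7 kcal/mol reaction energy in electronic energy between the separate, relaxed molecules of the two sides at ωB97X-D/def2-SVP//B3LYP-D3(BJ)/def2-SVP in the gas phase. The fifth has a -28.1 kcal/mol reaction energy in electronic energy between the separate, relaxed molecules of the two sides at ωB97X-D/def2-TZVP//B3LYP-D3(BJ)/def2-SVP in the gas phase.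

There remain the shifts of the barrier against the geometry's own level. Going from B3LYP-D3(BJ)/def2-SVP to M06-2X/6-31G(d)//B3LYP-D3(BJ)/def2-SVP, in electronic energy in the gas phase, raises the barrier, counted from the separated molecules, by 5.0 kcal/mol. Going from B3LYP-D3(BJ)/def2-SVP to ωB97M-V/def2-TZVP//B3LYP-D3(BJ)/def2-SVP, in electronic energy in the gas phase, raises the barrier, counted from the separated molecules, by 9.0 kcal/mol. Going from B3LYP-D3(BJ)/def2-SVP to ωB97X-D/def2-SVP//B3LYP-D3(BJ)/def2-SVP, in electronic energy in the gas phase, raises the barrier, counted from the separated molecules, by 5.5 kcal/mol. Going from B3LYP-D3(BJ)/def2-SVP to ωB97X-D/def2-TZVP//B3LYP-D3(BJ)/def2-SVP, in electronic energy in the gas phase, raises the barrier, counted from the separated molecules, by 9.4 kcal/mol.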